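`O=[S@@:3]1[O:9][CH2:2][CH:4]=[CH:5][C@H:1]1c1ccccc1F>>O=[S:3]=[O:9].Fc1ccccc1/[CH:1]=[CH:5]/[CH:4]=[CH2:2]`

`CC(=O)c1ccc([C@H:1]2[CH:5]=[CH:4][CH2:2][O:9][S@@:3]2=O)cc1>>CC(=O)c1ccc(/[CH:1]=[CH:5]/[CH:4]=[CH2:2])cc1.O=[S:3]=[O:9]`

Each of the two reactions drawn here, read from left to right, is a retro-hetero-Diels-Alder loss of sulfur dioxide from a sultine to a diene.

The single change between the two structures lies on the benzene ring attached to C1: the 2-fluorophenyl member has a fluorine on the ring carbon adjacent to the one bonded to C1, and the 4-acetylphenyl member has an acetyl group on the ring carbon opposite that one. C1 is an atom that loses a bond, so the benzene ring stands next to the reacting atoms, and each changed group stands further off, on that ring. In each member the reactant is a sultine, a ring of six atoms closed by S3, O9, C2, C4, C5 and C1. S3 is bonded to C1 and to O9 and also carries a doubly bonded oxygen outside the ring. O9 is bonded to the methylene carbon C2, C4 and C5 share the double bond of the ring, and C1 bears a hydrogen and the benzene ring. In both members C1-S3 breaks and C2-O9 breaks. C1-C5 rises to a double bond, C4-C2 rises to a double bond, O9-S3 rises to a double bond, and C5-C4 drops to a single bond. The ring opens into two products. S3, O9 and the oxygen outside the ring leave as sulfur dioxide. C1, C5, C4 and C2 remain as a four-carbon chain, a diene with a methylene end at C2 and the substituted benzene ring on C1, the C1-C5 double bond drawn trans.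

Both levels use one set of geometries, optimised at B3LYP-D3(BJ)/def2-SVP; every barrier below is an electronic energy in the gas phase; either member's barrier starts from the reactant at its lowest located minimum; two barriers that lie 1.0 kcal/mol or less apart count as too close to call.

The barriers at M06-2X/def2-TZVP are 25.9 kcal/mol for the 2-fluorophenyl member and 24.6 kcal/mol for the 4-acetylphenyl member: the two lie 1.3 kcal/mol apart, and the 4-acetylphenyl member has the lower barrier.

For the 2-fluorophenyl member the barrier at ωB97M-V/def2-TZVP is 26.7 kcal/mol, for the 4-acetylphenyl member it is 25.4 kcal/mol; between the two lies a gap of 1.3 kcal/mol, the 4-acetylphenyl member being the lower.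

Between M06-2X/def2-TZVP and ωB97M-V/def2-TZVP the two barriers move by +0.8 kcal/mol (the 2-fluorophenyl member) and +0.8 kcal/mol (the 4-acetylphenyl member): taken as the 4-acetylphenyl member's barrier less the 2-fluorophenyl member's, the gap is -1.3 kcal/mol before the change and after, the same to the tenth.

Taking the counted pairs of the class together, 240 pairs of 221 reactions, a single barrier moves by a median of 0.3 kcal/mol, the gap of a pair by a median of 0.2 kcal/mol, signs left aside; eight of ten gaps stay within 0.5 kcal/mol; where the gap is called at M06-2X/def2-TZVP, in 110 pairs, the order holds at ωB97M-V/def2-TZVP in 98, turns in none and is too close to call in 12; this pair is among those counted.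

Turning to a further pair of the class, the gap at M06-2X/def2-TZVP stands for the gap at ωB97M-V/def2-TZVP, give or take 0.5 kcal/mol in eight cases of ten; the barriers themselves move somewhat further: 0.3 kcal/mol in the median against 0.2 kcal/mol, less than twice as far; the 0.5 kcal/mol comes from the spread of the gaps' moves and says nothing of the error of either level.

For this pair the gap's move is 0.0 kcal/mol: within the 0.5 kcal/mol that covers eight cases of ten; the order of the two holds, with the 4-acetylphenyl member the lower at M06-2X/def2-TZVP as at ωB97M-V/def2-TZVP.

How often such an estimate holds was counted on some computed cases of the class; for further cases it may hold less often.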